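Start with the groups on the reacting atoms, as drawn: `C#[C:5][C:6](=C)/[N:7]=[CH:3]\C>>C#[C:5]/[N+:7]([C-:6]=C)=[CH:3]/C`. In this step, as in every member of its class, a carbon-nitrogen bond forms and a carbon-carbon bond breaks; the members are steps that start from one molecule, all from two public data sets and recomputed here. In the steps of one class the same bonds change and the same ones share an atom; the members have at most 10 non-hydrogen atoms. The reactant is a small open-chain molecule with seven non-hydrogen atoms, no ring and no formal charge. C6 is the hub: it carries a methylene end through a double bond, the ethynyl group through C5, and the imine nitrogen N7 through a single bond. C5 is the inner carbon of the ethynyl group, and its triple bond runs out to a terminal carbon bearing one hydrogen. N7 has no hydrogen and two neighbours, C6 and C3, with a double bond to C3. C3 bears one hydrogen and a methyl group. The three atoms at the centre of the change form a short chain, C5, C6, N7, with C6 in the middle. One bond breaks and one forms, and both share C5: C6-C5 breaks and N7-C5 forms. Reactant and product are isomers. In the product the ethynyl group stands on N7, which now has three carbon neighbours and a formal plus charge. C6, bonded to N7 and the methylene end alone, bears a formal minus charge. Counted from the minimum at the reactant end of the path: electronic energies, gas phase, geometries from B3LYP-D3(BJ)/def2-SVP throughout. From M06-2X/def2-TZVP to ωB97M-V/def2-TZVP this step's barrier goes from 90.1 kcal/mol to 92.9 kcal/mol: by +2.8 kcal/mol. Among the 297 steps of its class computed alike the median move is -0.6 kcal/mol; between -1.4 kcal/mol and +2.3 kcal/mol lie eight of ten: this step lies over the upper end of that span. The class moves by -0.6 kcal/mol in the median, by less than its allowance; on a single step the median may help or not; the barrier at ωB97M-V/def2-TZVP of a next step computed alike is estimated by its barrier at M06-2X/def2-TZVP with the class's median added, give or take 2.9 kcal/mol: of the steps counted, eight of ten or more bear that out. If nothing is added, this step's barrier at M06-2X/def2-TZVP is 2.8 kcal/mol off the one at ωB97M-V/def2-TZVP; adding the median gives 89.5 kcal/mol and leaves 3.4 kcal/mol: outside the allowance; on this step the median added makes the miss larger, not smaller. This step is itself among the 297 steps counted.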